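I start with the ring of six reacting atoms, and I read it off this drawing: `C1C[C:4](=[CH2:3])[C:9]1=[CH2:2].CC[C:8](C)=[S:7]>>CC[C@@:8]1(C)[CH2:2][C:9]2=[C:4](CC2)[CH2:3][S:7]1`. The step drawn here, read from left to right, is a hetero-Diels-Alder reaction of a diene with a thiocarbonyl compound. I walk the ring: C2, C9, C4, C3, S7, C8. C2 and C3 are the two methylene ends on the four-membered ring. C8 carries a methyl and an ethyl group and is double-bonded to S7. Two bonds form: C2-C8 and C3-S7. C9-C4 rises to a double bond. C2-C9 drops to a single bond. C4-C3 drops to a single bond. C8-S7 drops to a single bond. The transition state is exo, with ethyl as the reference group.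

That is one saddle point, and I can quote several numbers for it. How high is it in each kind of energy? From which zero do I count it?

I fix my terms now: unless something else is named, an energy here is an electronic energy at ωB97M-V/def2-TZVP on geometries from B3LYP-D3(BJ)/def2-SVP in the gas phase and a barrier is counted from the separated molecules. My base number is a barrier of 13.2 kcal/mol at ωB97M-V/def2-TZVP//B3LYP-D3(BJ)/def2-SVP in the gas phase, in electronic energy, above the separated molecules. I take zero-point energy next and write down a barrier of 14.9 kcal/mol at ωB97M-V/def2-TZVP//B3LYP-D3(BJ)/def2-SVP in the gas phase, in electronic energy with zero-point energy, above the separated molecules. Enthalpy is the next kind, and there the step has a barrier of 14.2 kcal/mol at ωB97M-V/def2-TZVP//B3LYP-D3(BJ)/def2-SVP in the gas phase, in enthalpy, above the separated molecules. Free energy comes next, and I note a barrier of 28.4 kcal/mol at ωB97M-V/def2-TZVP//B3LYP-D3(BJ)/def2-SVP in the gas phase, in free energy (harmonic, 1 atm), above the separated molecules. I switch to the low modes after Grimme and arrive at a barrier of 28.5 kcal/mol at ωB97M-V/def2-TZVP//B3LYP-D3(BJ)/def2-SVP in the gas phase, in free energy (low modes after Grimme, 1 atm), above the separated molecules.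

One choice remains. A standard state is the reference concentration of the dissolved species to which a free energy is referred. I change it and note a barrier of 26.6 kcal/mol at ωB97M-V/def2-TZVP//B3LYP-D3(BJ)/def2-SVP in the gas phase, in free energy (low modes after Grimme, 1 M), above the separated molecules. With the harmonic treatment, the same change gives a barrier of 26.5 kcal/mol at ωB97M-V/def2-TZVP//B3LYP-D3(BJ)/def2-SVP in the gas phase, in free energy (harmonic, 1 M), above the separated molecules.

Now the zero. The two partners can form a complex, and that minimum is a starting point of its own. I take it as my zero. The saddle point then stands at a barrier of 18.5 kcal/mol at ωB97M-V/def2-TZVP//B3LYP-D3(BJ)/def2-SVP in the gas phase, in electronic energy, above the complex of the two partners. For the low modes after Grimme, I write down a barrier of 21.8 kcal/mol at ωB97M-V/def2-TZVP//B3LYP-D3(BJ)/def2-SVP in the gas phase, in free energy (low modes after Grimme, 1 atm), above the complex of the two partners. In the harmonic treatment, I write down a barrier of 23.8 kcal/mol at ωB97M-V/def2-TZVP//B3LYP-D3(BJ)/def2-SVP in the gas phase, in free energy (harmonic, 1 atm), above the complex of the two partners. I also check the gap between the two zeros. Counted from the complex of the two partners the barrier in electronic energy at B3LYP-D3(BJ)/def2-SVP in the gas phase is 7.2 kcal/mol higher than counted from the separated molecules. The depth of the complex is no sharp number here: in a double-zeta basis close partners borrow each other's basis functions, and that lowers both the complex and the transition state by a few kcal/mol against the separated molecules.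

Where does the step lead? It ends in `CC[C@@]1(C)CC2=C(CC2)CS1`. The path has a reaction energy of -29.7 kcal/mol at B3LYP-D3(BJ)/def2-SVP in the gas phase, in electronic energy, between the minima at the two ends of the path. It also has a reaction energy of -34.6 kcal/mol at ωB97M-V/def2-TZVP//B3LYP-D3(BJ)/def2-SVP in the gas phase, in electronic energy, between the minima at the two ends of the path.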